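What happens along the way in this reaction, `CC/[CH:4]=[N+:2](/C)[O-:3].C[C:1](CO)=[CH2:5]>>CC[C@@H:4]1[N:2](C)[O:3][C@:1](C)(CO)[CH2:5]1`, if I start from the drawing?

Let us read the drawing atom by atom. In the left-hand molecule, `CC/[CH:4]=[N+:2](/C)[O-:3]`, C4 carries an ethyl group and one hydrogen, and it is double-bonded to N2. N2 carries a methyl group and O3; it bears the formal positive charge and O3 bears the formal negative charge. In the other molecule, `C[C:1](CO)=[CH2:5]`, C1 carries a methyl group and a hydroxymethyl group and has no hydrogen, and it is double-bonded to C5, a methylene end with two hydrogens. The hydroxyl group stands one carbon away from C1.

The step drawn here, read from left to right, is a 1,3-dipolar cycloaddition of a nitrone to an alkene.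

Now look at both sides of the arrow. Two bonds form: C4-C5 joins the two molecules at one side, and O3-C1 joins them at the other. C4-N2 drops to a single bond, and C5-C1 drops to a single bond. The product, `CC[C@@H:4]1[N:2](C)[O:3][C@:1](C)(CO)[CH2:5]1`, holds a five-membered ring with nitrogen and oxygen next to each other. Its ring runs C4, N2, O3, C1, C5 and back to C4. N2 and O3 stay bonded to each other, and the formal charges are gone. C4 keeps its ethyl group, N2 its methyl group, and C1 its methyl and hydroxymethyl groups. C4 and C1 are stereocentres as drawn.

The path between these structures comes from the calculation. For what comes, here the level is B3LYP-D3(BJ)/def2-SVP in the gas phase, energies are told in electronic energy and a barrier is measured from the complex of the two partners, save where something else is named. Likewise, charges are IAO charges and bond orders are Wiberg bond orders in the IAO basis.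

Begin the walk at the pairs C4, C5 and O3, C1: at 26% of the stretch of the path in which the bonds change, the electronic energy at B3LYP-D3(BJ)/def2-SVP in the gas phase is 16.7 kcal/mol above the complex of the two partners, with C4-C5 at 2.39 Å (bond order 0.17), O3-C1 at 2.42 Å (0.13).

Where does the transition state lie? The transition state is reached at 47% of the stretch of the path in which the bonds change.

How high does it stand? The calculation gives a 20.7 kcal/mol barrier at B3LYP-D3(BJ)/def2-SVP in the gas phase, in electronic energy, above the complex of the two partners. Beside it stands a 22.7 kcal/mol barrier at ωB97M-V/def2-TZVP//B3LYP-D3(BJ)/def2-SVP in the gas phase, in electronic energy, above the complex of the two partners. In shape, the transition state is endo.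

Is this transition state early or late? Early or late is judged here by the bond orders: on average the two forming bonds have come 38% of their way at the transition state (early under 40%, late over 60%), which makes it early; the place on the way, in per cent of the stretch, is a second measure.

Along the path the bonds change in one stage.

Now return to C4-C5 and O3-C1: in the calculation, at 76% of the stretch of the path in which the bonds change, the electronic energy at B3LYP-D3(BJ)/def2-SVP in the gas phase is 6.6 kcal/mol above the complex of the two partners, with C4-C5 at 1.72 Å (bond order 0.85), O3-C1 at 1.92 Å (0.61).

From the point at 76% of that stretch the energy has 23.0 kcal/mol yet to fall to the minimum at the product end of the path. The step has a reaction energy of -16.4 kcal/mol at B3LYP-D3(BJ)/def2-SVP in the gas phase, in electronic energy, between the minima at the two ends of the path.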